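`[c:13]1([cH:11]cc(cc1F)Br)[NH:8][C:9]([C@:14]12C=C[C@H]([C@H](C1)C(C2)=C)O)=[O:12]`

Three rings hang from one stereocentre carbon in the first compound: a pyridine ring reached through an amide, a cyclopentane ring on a methylene arm, and an imidazole ring joined through its nitrogen and bearing a trifluoromethyl group. Molecule A is `FC(F)(F)c1ncn([C@@H](CC2CCCC2)C(Nc2cc[c:4]([NH:5][C:1]([C:6](=[O:2])O)=[O:3])cn2)=O)c1`. The second compound is a bridged all-carbon cage, two rings sharing a methylene bridge, with an exocyclic methylene, a ring alkene and a hydroxyl group on it, and its bridgehead C14 leads through an amide to a benzene ring. Molecule B is `[c:13]1([cH:11]cc(cc1F)Br)[NH:8][C:9]([C@:14]12C=C[C@H]([C@H](C1)C(C2)=C)O)=[O:12]`.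

Behind energies and coordinates stands OrbMol v2 (a neural network potential). Both drawings carry the same unit at the moving part: a carbonyl carbon, an amide nitrogen with its hydrogen, and an aromatic ring on that nitrogen. The step, each time, is a turn around the carbon-nitrogen bond in an N-aryl amide. The neighbours on each side are what differ there. In molecule A the carbonyl carbon C1 is bonded to C6 of a carboxylic acid, and N5 sits on C4 of the pyridine ring. In molecule B the carbonyl carbon C9 is bonded to the fully substituted bridgehead C14, and N8 sits on C13 of a benzene ring with fluorine on the neighbouring ring carbon and bromine opposite C13.

Start with molecule A, where H5 sits on N5 and O2 is the acid carbonyl oxygen on C6. The side of O3 of molecule A is held by C4 in the first minimum and by H5 in the second minimum. C1-N5 of molecule A reads 1.44 Å in the transition structure, against 1.35 Å in the first minimum and 1.36 Å in the second minimum. The distance H5···O2 of molecule A goes from 2.2 Å in the first minimum to 3.5 Å at the saddle and to 3.9 Å in the second minimum. A turn about C6-C1 of molecule A comes with the motion, and a turn about N5-C4 of molecule A comes with the motion. The zero is the starting minimum, in gas-phase electronic energy. The whole move takes a climb of 23.1 kcal/mol to the saddle point for molecule A. A single starting conformer stands behind each barrier. The second minimum of molecule A sits 6.3 kcal/mol above the first. OrbMol v2 imitates ωB97M-V with def2-TZVPD.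

Molecule B comes next, on the same footing. The side of O12 of molecule B is held by C13 in the first minimum and by H8 in the second minimum. The torsion O12-C9-N8-H8 of molecule B reads 65° in the transition state, against about 180° in the first minimum and about 10° in the second minimum. The dihedral angle O12-C9-N8-C13 of molecule B is about -5° in the first minimum, -65° at the saddle and about 160° in the second minimum. At the transition state C13 and H8 of molecule B straddle the carbonyl plane and lean toward O12. C9-N8 of molecule B goes from 1.37 Å in the first minimum to 1.45 Å at the saddle and to 1.38 Å in the second minimum. C9-O12 of molecule B moves from 1.21 Å through 1.20 Å at the saddle to 1.21 Å. The total of the bond angles around N8 of molecule B reads about 340° at the saddle, against 360° in the first minimum and 355° in the second minimum. The tilt about N8-C13, counted from flat, of molecule B is about 10° in the first minimum, about 25° in the transition state and about 80° in the second minimum. A turn about C14-C9 of molecule B comes with the motion, and a turn about N8-C13 of molecule B comes with the motion. The cage amide needs a barrier of 14.9 kcal/mol for molecule B and a return barrier of molecule B of 9.7 kcal/mol. Counted from the start, the final form of molecule B is 5.2 kcal/mol higher.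

From molecule B to molecule A the barrier goes up by 8.2 kcal/mol. Away from the amide, molecule A runs on to its second amide, imidazole and cyclopentane, while molecule B has its alkene, hydroxyl group and exocyclic methylene. These molecules differ in more than the groups beside the axis. Keep that in mind when you lay the two drawings side by side. Each molecule has a single computed transition state here, and others may exist.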